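Which bonds have to be made and broken in `COc1ccc([C:3]#[N+:1][CH-:2][C:6](C(F)(F)F)=[CH2:7])cc1>>COc1ccc([C:3]2=[N:1][CH:2]=[C:6](C(F)(F)F)[CH2:7]2)cc1`? C3-C7 has to form, and the drawing marks no bond as broken. The other changes are redistributions among atoms that are already joined: C3-N1 is drawn triple in the reactant and double in the product, C6-C7 drops to a single bond, and C2-C6 rises to a double bond. The reactant carries a formal positive charge on N1 and a formal negative charge on C2, and the product carries no formal charges. The product holds a five-membered ring, with the trifluoromethyl group on C6 and the methoxyphenyl group on C3.

As drawn, from left to right, this step is a 1,5-electrocyclisation of a C-vinyl nitrile ylide.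

What has to be known before anyone quotes "the barrier" of this closure? From which minimum is the climb counted? Does the figure stay put when the method changes and the structures stay the same? Does a surrounding continuum move it? And where does the step end?

A number needs its terms stated. The level is ωB97M-V/def2-TZVP//B3LYP-D3(BJ)/def2-SVP in the gas phase, the energies are given in electronic energy and a barrier is counted from the reactant at its lowest located minimum, unless something else is named. The closure of C3-C7 then comes with a barrier of 8.5 kcal/mol above the reactant at its lowest located minimum, in electronic energy at ωB97M-V/def2-TZVP//B3LYP-D3(BJ)/def2-SVP in the gas phase.

Where else can the count start? The path has a reactant end, and the minimum there is a starting point of its own. From that minimum the same saddle point carries a barrier of 9.2 kcal/mol above the minimum at the reactant end of the path, in electronic energy at ωB97M-V/def2-TZVP//B3LYP-D3(BJ)/def2-SVP in the gas phase.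

Next, the sceptic's question about method. Level after level on the same structures (the saddle point and the minima on both sides, from B3LYP-D3(BJ)/def2-SVP), the barrier in electronic energy above the reactant at its lowest located minimum in the gas phase reads 11.9 kcal/mol at B3LYP-D3(BJ)/def2-SVP, 11.6 kcal/mol at M06-2X/6-31G(d), 11.6 kcal/mol at M06-2X/def2-TZVP, 11.0 kcal/mol at PBE0-D3(BJ)/def2-SVP and 8.5 kcal/mol at ωB97M-V/def2-TZVP. Each of these values can be set against the level that produced the geometries, one pair at a time. For the first pair, from B3LYP-D3(BJ)/def2-SVP to M06-2X/6-31G(d)//B3LYP-D3(BJ)/def2-SVP the barrier, counted from the reactant at its lowest located minimum, moves by 0.3 kcal/mol: the two values count as about the same; both barriers are in electronic energy in the gas phase. The second pair keeps the same functional on a different basis set, and from B3LYP-D3(BJ)/def2-SVP to M06-2X/def2-TZVP//B3LYP-D3(BJ)/def2-SVP the barrier, counted from the reactant at its lowest located minimum, moves by 0.3 kcal/mol: the two values count as about the same; both barriers are in electronic energy in the gas phase. For the third pair, from B3LYP-D3(BJ)/def2-SVP to PBE0-D3(BJ)/def2-SVP//B3LYP-D3(BJ)/def2-SVP the barrier, counted from the reactant at its lowest located minimum, moves by 0.9 kcal/mol: the two values count as about the same; both barriers are in electronic energy in the gas phase.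

There remains the surrounding medium, and the calculation offers four continua to ask. In the first, the barrier, counted from the reactant at its lowest located minimum, moves by 0.5 kcal/mol on the way from the gas phase into a conductor-like polarizable continuum model of acetonitrile, at B3LYP-D3(BJ)/def2-SVP, in electronic energy: the two values count as about the same. With the second model of that solvent, the barrier, counted from the reactant at its lowest located minimum, moves by 0.3 kcal/mol on the way from the gas phase into the SMD (solvation model based on density) continuum model of acetonitrile, at B3LYP-D3(BJ)/def2-SVP, in electronic energy: the two values count as about the same. Turning to the other solvent, the barrier, counted from the reactant at its lowest located minimum, moves by 0.3 kcal/mol on the way from the gas phase into a conductor-like polarizable continuum model of toluene, at B3LYP-D3(BJ)/def2-SVP, in electronic energy: the two values count as about the same. In its second model, the barrier, counted from the reactant at its lowest located minimum, moves by 0.2 kcal/mol on the way from the gas phase into the SMD (solvation model based on density) continuum model of toluene, at B3LYP-D3(BJ)/def2-SVP, in electronic energy: the two values count as about the same.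

Where does the step lead?

The step ends with a reaction energy of -51.4 kcal/mol between the minima at the two ends of the path, in electronic energy at ωB97M-V/def2-TZVP//B3LYP-D3(BJ)/def2-SVP in the gas phase.

The same step shows a reaction energy of -43.6 kcal/mol between the minima at the two ends of the path, in electronic energy at B3LYP-D3(BJ)/def2-SVP in the gas phase.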